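The step as drawn is `CC(=O)/[CH:6]=[N+:5](\C)[CH2-:3].C[CH:7]=[CH2:1]>>CC(=O)[C@@H:6]1[N:5](C)[CH2:3][C@H:7](C)[CH2:1]1`. On the left, C6 carries an acetyl group and is double-bonded to N5. N5 bears a methyl group and a formal positive charge, and its other neighbour, C3, is a methylene end with a formal negative charge. In the second molecule, C7 carries a methyl group and is double-bonded to C1, a methylene end.

The labels settle which atoms meet. Two bonds form, C6-C1 and C3-C7, and C1-C7 and N5-C6 each drop to a single bond. The product is a five-membered ring holding one nitrogen atom, and it keeps the acetyl group and the two methyl groups. As drawn, from left to right, this step is a 1,3-dipolar cycloaddition of an azomethine ylide to an alkene. The saddle point between the two sides has endo shape, and in it the acetyl carbonyl group is s-cis to the reacting N5-C6 double bond.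

How high does that saddle point stand, and is there one answer? What does each change in the kind of energy do to the number? Where does the step end?

Start with the height. To fix the terms, here the level is ωB97M-V/def2-TZVP//B3LYP-D3(BJ)/def2-SVP in the gas phase, energies are told in electronic energy and a barrier is measured from the separated molecules, save where something else is named. The calculation finds a barrier of 5.8 kcal/mol in electronic energy above the separated molecules at ωB97M-V/def2-TZVP//B3LYP-D3(BJ)/def2-SVP in the gas phase.

Does zero-point energy change that figure? With it, the step carries a barrier of 7.5 kcal/mol in electronic energy with zero-point energy above the separated molecules at ωB97M-V/def2-TZVP//B3LYP-D3(BJ)/def2-SVP in the gas phase. How large is the shift at the level of the geometries? The barrier, counted from the separated molecules, rises by 1.7 kcal/mol when electronic energy with zero-point energy takes the place of electronic energy at B3LYP-D3(BJ)/def2-SVP in the gas phase.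

What about enthalpy? Here the step carries a barrier of 6.8 kcal/mol in enthalpy above the separated molecules at ωB97M-V/def2-TZVP//B3LYP-D3(BJ)/def2-SVP in the gas phase. And the shift in this case? The barrier, counted from the separated molecules, moves by 1.0 kcal/mol when enthalpy takes the place of electronic energy at B3LYP-D3(BJ)/def2-SVP in the gas phase: the two values count as about the same.

Free energy is the next kind to ask about. Computed with harmonic frequencies, the step has a barrier of 19.5 kcal/mol in free energy (harmonic, 1 atm) above the separated molecules at ωB97M-V/def2-TZVP//B3LYP-D3(BJ)/def2-SVP in the gas phase. How far does that stand from the electronic value? The barrier, counted from the separated molecules, rises by 13.7 kcal/mol when free energy (harmonic, 1 atm) takes the place of electronic energy at B3LYP-D3(BJ)/def2-SVP in the gas phase.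

Does the treatment of the low modes alter this? The calculation arrives at a barrier of 20.1 kcal/mol in free energy (low modes after Grimme, 1 atm) above the separated molecules at ωB97M-V/def2-TZVP//B3LYP-D3(BJ)/def2-SVP in the gas phase. The matching shift can be stated as well: the barrier, counted from the separated molecules, rises by 14.3 kcal/mol when free energy (low modes after Grimme, 1 atm) takes the place of electronic energy at B3LYP-D3(BJ)/def2-SVP in the gas phase.

What remains is the standard state. A standard state is the fixed reference concentration of each species to which a free energy is referred, and for dissolved species that reference is a fixed molarity. On that footing, the step has a barrier of 17.6 kcal/mol in free energy (harmonic, 1 M) above the separated molecules at ωB97M-V/def2-TZVP//B3LYP-D3(BJ)/def2-SVP in the gas phase. The other treatment of the low modes gives a barrier of 18.2 kcal/mol in free energy (low modes after Grimme, 1 M) above the separated molecules at ωB97M-V/def2-TZVP//B3LYP-D3(BJ)/def2-SVP in the gas phase.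

Where does the step lead? The step shows a reaction energy of -51.7 kcal/mol in electronic energy between the minima at the two ends of the path at ωB97M-V/def2-TZVP//B3LYP-D3(BJ)/def2-SVP in the gas phase. The path also shows a reaction energy of -42.7 kcal/mol in electronic energy between the minima at the two ends of the path at B3LYP-D3(BJ)/def2-SVP in the gas phase.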